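`C/[C:8](=[CH:9]/[C:7](C(F)(F)F)=[O:5])[O:6][C:4](=O)c1ccncc1>>C[C:8](/[CH:9]=[C:7](/C(F)(F)F)[O:5][C:4](=O)c1ccncc1)=[O:6]`

`C/[C:8](=[CH:9]/[C:7](C(F)(F)F)=[O:5])[O:6][C:4](=O)c1ccccc1F>>C[C:8](/[CH:9]=[C:7](/C(F)(F)F)[O:5][C:4](=O)c1ccccc1F)=[O:6]`

The two reactions drawn here belong to one class: read from left to right, each is a 1,5-shift of an acyl group between the two oxygens of an enol ester of a 1,3-dicarbonyl compound.

The single change between the two structures is the group on C4: a 4-pyridyl ring in the 4-pyridyl member, a 2-fluorophenyl ring in the 2-fluorophenyl member. In the 4-pyridyl ring the nitrogen stands opposite the carbon bonded to C4; in the 2-fluorophenyl ring the fluorine stands on a carbon next to the one bonded to C4. Everything else is common to both members. Each reactant is an enol ester. C8 carries a methyl group and the ester oxygen O6, and is double-bonded to C9. C9 carries one hydrogen and is joined to C7, the carbonyl carbon of a trifluoromethyl ketone whose oxygen is O5. O6 is bonded to C4, the carbonyl carbon of the acyl group. In both reactions O5-C4 forms and O6-C4 breaks, which transfers the acyl group from O6 to O5. Along the chain, O5-C7 drops to a single bond, C7-C9 rises to a double bond, C9-C8 drops to a single bond and C8-O6 rises to a double bond. The changed group is bonded directly to C4, the atom that gains one bond to oxygen and loses another. Each product is an enol ester in its turn: O5 carries the acyl group, C7 carries O5 and the trifluoromethyl group and is double-bonded to C9, and C8 is the carbonyl carbon of a methyl ketone.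

The geometries come from the gas phase for both media; gaps of 1.0 kcal/mol or less are left uncalled; the numbers compared are electronic energies at B3LYP-D3(BJ)/def2-SVP; the two barriers have the same kind of zero: the reactant at its lowest located minimum. In the gas phase, the 4-pyridyl member has a barrier of 15.5 kcal/mol and the 2-fluorophenyl member one of 13.8 kcal/mol; the 2-fluorophenyl member's is the lower by 1.7 kcal/mol. The 4-pyridyl member comes to a barrier of 16.1 kcal/mol in a conductor-like polarizable continuum model of acetonitrile, the 2-fluorophenyl member to one of 14.7 kcal/mol: the 2-fluorophenyl member has the lower barrier, by 1.4 kcal/mol. Between the gas phase and the conductor-like model of acetonitrile the two barriers move by +0.6 kcal/mol (the 4-pyridyl member) and +0.9 kcal/mol (the 2-fluorophenyl member); taken as the 2-fluorophenyl member's barrier less the 4-pyridyl member's, the gap is -1.7 kcal/mol in the gas phase and -1.4 kcal/mol in the conductor-like model of acetonitrile, a move of 0.3 kcal/mol. With 311 pairs of 235 reactions of this class counted, the median size of a barrier's move is 0.5 kcal/mol, that of a gap's move 0.3 kcal/mol; 0.8 kcal/mol or less is the move of eight gaps in ten; where the gap is called in the gas phase, in 175 pairs, the order holds in the conductor-like model of acetonitrile in 149, turns in none and is too close to call in 26; the count takes in this pair too. Where a further pair of the class comes in, the estimate of the gap in the conductor-like model of acetonitrile is the gap in the gas phase, to within 0.8 kcal/mol in eight cases of ten; against a gap's 0.3 kcal/mol, a barrier's own median move is 0.5 kcal/mol: more, but not twice as much; none of these numbers says how accurate the continuum model is. The gap of this pair moves by 0.3 kcal/mol, which lies within the 0.8 kcal/mol that covers eight cases of ten; the order of the two holds, with the 2-fluorophenyl member the lower in the gas phase as in the conductor-like model of acetonitrile.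

How often such an estimate holds was counted on some computed cases of the class; for further cases it may hold less often.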